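On seeing the structures, the forecaster thought that one and the same molecule stood on both sides of the arrow. The step as drawn is `COC(=O)[C:4]([CH2:8][CH2:2][CH:6]=[CH2:5])=[CH2:9]>>COC(=O)[C:4](=[CH2:8])[CH2:9][CH2:5][CH:6]=[CH2:2]`. The step drawn here, read from left to right, is a Cope rearrangement.

What changes in the drawing? The chain runs from C5 through C6, C2, C8 and C4 to C9, and C4 also carries the ester group. C5-C9 forms and C2-C8 breaks. C6-C2 and C8-C4 each rise to a double bond, while C5-C6 and C4-C9 each drop to a single bond. In the product the ester group still stands on C4, now next to the double bond to C8.

How high should the barrier be? The forecaster reasoned from the parent diene without the ester group. It reasoned that the ester group would stabilise the delocalised array of six carbons at the transition state. The barrier should therefore lie below that of the parent diene.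

How long should the two partial bonds be? The forecaster expected them to be longer than in the parent diene. It reasoned that the ester group would shift the transition state toward the more dissociative, bis-allyl-like side. The forecaster assumed that the two bonds would be equal in length because the rearrangement was degenerate.

Where on the path should the transition state lie? The forecaster argued that the same molecule at both ends made the step thermoneutral. It concluded that symmetry must put the transition state at the centre, whatever the ester group did to the barrier.

What does the calculation give for the energies? For all that follows, unless something else is named, an energy here is an electronic energy at ωB97M-V/def2-TZVP on geometries from B3LYP-D3(BJ)/def2-SVP in the gas phase, and a barrier is counted from the minimum at the reactant end of the path. The path carries a reaction energy in electronic energy between the minima at the two ends of the path at ωB97M-V/def2-TZVP//B3LYP-D3(BJ)/def2-SVP in the gas phase that comes to 0.6 kcal/mol. The climb itself comes out as a barrier of 32.6 kcal/mol in electronic energy above the minimum at the reactant end of the path at ωB97M-V/def2-TZVP//B3LYP-D3(BJ)/def2-SVP in the gas phase. The blind forecast of 30.5 kcal/mol for the barrier in electronic energy above the minimum at the reactant end of the path at ωB97M-V/def2-TZVP//B3LYP-D3(BJ)/def2-SVP in the gas phase came out 2.1 kcal/mol too low.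

How long are the partial bonds? At the transition state the reacting atoms form a ring of six atoms, in a chair. The path ends with C5-C9 at 1.55 Å at the product end of the path. The calculation has C5-C9 at 1.81 Å at the transition state. The forecast of 2.05 Å for C5-C9 came out 0.24 Å too long.

The other partial bond belongs to the opposite end of the path, which starts with C2-C8 at 1.55 Å at the reactant end of the path. The optimised structure has C2-C8 at 1.81 Å at the transition state. The forecast of 2.05 Å for C2-C8 came out 0.24 Å too long.

How far along the path does the transition state stand? Turning to charge and bond order, by bond order is meant the Wiberg bond order in the IAO basis, by charge the IAO charge, at B3LYP-D3(BJ)/def2-SVP. On the methylene end C5, the calculation sets a charge of -0.30 e on C5 at the reactant end of the path beside a charge of -0.25 e on C5 at the transition state. The methylene end C2 shows a charge of -0.23 e on C2 at the reactant end of the path and a charge of -0.25 e on C2 at the transition state. The two sigma bonds in play show a bond order of 0.65 for C5-C9 and a bond order of 0.65 for C2-C8. The bonds around C6 show a bond order of 1.33 for C6-C2 and a bond order of 1.33 for C5-C6. Those around C4 show a bond order of 1.27 for C8-C4 and a bond order of 1.27 for C4-C9. C5-C9 has made 67% of its change in bond order, and C2-C8 has made 34% of its change in bond order. The two forming and breaking bonds have made 50% of their change in bond order on average. The blind forecast that the transition state would be central holds: this is a central transition state.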